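Start with the drawing, `O=C(c1ccc([C:6]#[N+:4][S-:3])cc1)C(F)(F)F.CO[CH:1]=[CH2:5]>>CO[C@@H:1]1[S:3][N:4]=[C:6](c2ccc(C(=O)C(F)(F)F)cc2)[CH2:5]1`, and read off what sits on or next to the reacting atoms. On the left you have two partners. One of them, `O=C(c1ccc([C:6]#[N+:4][S-:3])cc1)C(F)(F)F`, holds a chain of C6, N4 and S3, with a triple bond between C6 and N4 and with S3 at the end of the chain. C6 bears a benzene ring, and at the opposite position of that ring you find a trifluoroacetyl group. The other partner, `[CH2:5]=[CH:1]OC`, has a double bond between C1 and C5. C1 carries a methoxy group and one hydrogen, while C5 is a methylene end with two hydrogens.

Now look at the right-hand side and see what has to change. Two bonds form, C6-C5 and S3-C1. Notice how the ends pair up: the methylene end C5 goes to C6, the carbon with the aryl ring, and C1, the carbon with the methoxy group, goes to S3. So a ring closes, and the drawn product holds a five-membered ring of C1, S3, N4, C6 and C5. C5-C1 drops to a single bond. C6-N4 is drawn triple on the left and double on the right. The trifluoroacetyl group stands unchanged on the aryl ring. As drawn, from left to right, this step is a 1,3-dipolar cycloaddition of a nitrile sulfide to an alkene.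

Now for the path itself. What follows is electronic energy at B3LYP-D3(BJ)/def2-SVP in the gas phase wherever nothing else is named, with each barrier counted from the complex of the two partners. Charges are IAO charges and bond orders are Wiberg bond orders in the IAO basis. Keep your eye on the two new bonds, C6-C5 and S3-C1. 25% into the stretch of the path in which the bonds change, the electronic energy at B3LYP-D3(BJ)/def2-SVP in the gas phase stands at 10.7 kcal/mol above the complex of the two partners; C6-C5 is 2.27 Å long (bond order 0.26), S3-C1 is 3.05 Å long (0.15).

Where does the transition state lie? The transition state lies at 26% of the stretch of the path in which the bonds change. Judged by how far the bond changes have come, the transition state is early. How high is the climb? The calculation gives a barrier in electronic energy above the complex of the two partners at B3LYP-D3(BJ)/def2-SVP in the gas phase that comes to 10.7 kcal/mol. Beside it stands a barrier in electronic energy above the complex of the two partners at ωB97M-V/def2-TZVP//B3LYP-D3(BJ)/def2-SVP in the gas phase that comes to 14.0 kcal/mol.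

Do C6-C5 and S3-C1 change together or one after the other? Along the path C6-C5 changes before S3-C1. At what point does each bond reach the middle of its change? C6-C5 reaches half of its change at 38% of the stretch of the path in which the bonds change, and S3-C1 reaches half of its change at 55% of that stretch.

Return to C6-C5 and S3-C1 on the other side of the saddle point. 75% into the stretch of the path in which the bonds change, the electronic energy at B3LYP-D3(BJ)/def2-SVP in the gas phase stands at 16.5 kcal/mol below the complex of the two partners; C6-C5 is 1.57 Å long (bond order 0.94), S3-C1 is 2.48 Å long (0.63). At 75% of that stretch the path is not yet at its end: the energy there lies 19.6 kcal/mol above the minimum at the product end of the path. For the whole step you get a -36.1 kcal/mol reaction energy in electronic energy between the minima at the two ends of the path at B3LYP-D3(BJ)/def2-SVP in the gas phase. This step's reaction energy is better taken from ωB97M-V/def2-TZVP, which on the same geometries gives -46.6 kcal/mol.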